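`[OH+]=C([C:1](C(F)(F)F)=[CH2:4])/[CH:8]=[CH:6]/C(F)(F)F`

C4-C6 has to be made, while C4-C1 and C8-C6 each have to drop to a single bond, in `[OH+]=C([C:1](C(F)(F)F)=[CH2:4])/[CH:8]=[CH:6]/C(F)(F)F>>OC1=[CH:8][C@H:6](C(F)(F)F)[CH2:4][C+:1]1C(F)(F)F`. The step drawn here, read from left to right, is a Nazarov cyclisation. The reactant is a ketone with a proton on its oxygen, and that oxygen carries the formal positive charge. The carbonyl carbon holds two alkene arms. One arm is the C4-C1 double bond: C1 is joined to the carbonyl carbon and bears a trifluoromethyl group, and C4 is a plain methylene end with two hydrogens. The other arm is the C8-C6 double bond: C8 is joined to the carbonyl carbon and bears one hydrogen, and C6 bears one hydrogen and a second trifluoromethyl group. This second double bond is drawn trans. Read along the skeleton, the reactant has a chain of five carbons: C4, C1, the carbonyl carbon, C8, C6. C4 and C6 are its two outer ends, and the new bond C4-C6 joins them. C4-C1 drops to a single bond, and C8-C6 drops to a single bond. The product holds a new five-membered ring of carbons. The old carbonyl carbon now bears a hydroxyl group and has its double bond to C8. C6 is a stereocentre, drawn as one configuration, with its hydrogen and its trifluoromethyl group; C4 is a ring methylene; and C1, still bearing its trifluoromethyl group, carries the formal positive charge. Counted from the reactant at its lowest located minimum; in this class one molecule passes through the saddle point; all at B3LYP-D3(BJ)/def2-SVP in the gas phase, the geometries and harmonic frequencies too. The energy that vibrations keep at absolute zero, the zero-point energy, differs between starting point and saddle point: that difference is added. A correction of -1.2 kcal/mol leads from 24.4 kcal/mol in electronic energy to 23.2 kcal/mol with zero-point energy. Four in five of 133 counted reactions of the class show a correction from -1.0 kcal/mol to -0.5 kcal/mol, median -0.8 kcal/mol. What to try on a further reaction of the class: take off 0.8 kcal/mol, allow a margin of 0.3 kcal/mol; at least four cases in five stayed inside that. Here: 23.6 kcal/mol with the median correction, 23.2 kcal/mol by the calculation: 0.4 kcal/mol apart, outside the margin.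

How often such an estimate holds was counted on some computed cases of the class; for further cases it may hold less often.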